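`CC[c:1]1o[cH:6][cH:5][cH:9]1.O=C[CH:4]=[CH2:3]>>CC[C@:1]12O[C@H:6]([CH:5]=[CH:9]1)[C@H:4](C=O)[CH2:3]2`

`CS[c:1]1o[cH:6][cH:5][cH:9]1.O=C[CH:4]=[CH2:3]>>CS[C@:1]12O[C@H:6]([CH:5]=[CH:9]1)[C@H:4](C=O)[CH2:3]2`

The two reactions drawn here belong to one class: read from left to right, each is a Diels-Alder reaction.

Same in both: the dienophile, acrolein, and the five-membered furan ring, with its oxygen between C1 and C6 and with C9 and C5 completing the ring. Acrolein is a chain of three carbons: the methylene end C3, double-bonded to C4, and C4 carries the formyl group. Nothing breaks as drawn. C1-C3 and C6-C4 form. In the furan ring, C1-C9 and C5-C6 each drop to a single bond, and C9-C5 rises to a double bond. In acrolein, C3-C4 drops to a single bond. The one change is the group on C1: the ethyl member has an ethyl group there, and the methylthio member has a methylthio group, attached through sulfur. That group sits directly on an atom that gains a bond, the furan carbon that joins C3. C6, on the other side of the ring oxygen, carries a hydrogen in both. Each product is a bicycle: a new six-membered carbon ring runs through C1, C3, C4, C6, C5 and C9, and the former furan oxygen bridges C1 and C6. The formyl group remains on C4, and the varied group remains on C1, now a bridgehead carbon with four neighbours.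

The level and the medium stay the same throughout: B3LYP-D3(BJ)/def2-SVP, in the gas phase; both kinds of energy are asked on one set of geometries, optimised at B3LYP-D3(BJ)/def2-SVP, with the harmonic frequencies from there; gaps of 1.0 kcal/mol or less are left uncalled; the zero of both barriers is the separated molecules; the free energies are for 298.15 K, each molecule taken as an ideal gas at 1 atm; the free energy, unlike the electronic energy, counts that two separate molecules give up free motion to reach one saddle point.

The ethyl member comes to a barrier of 12.4 kcal/mol in electronic energy, the methylthio member to one of 14.1 kcal/mol; the ethyl member's is the lower by 1.7 kcal/mol.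

In free energy one finds a barrier of 27.3 kcal/mol for the ethyl member and of 29.1 kcal/mol for the methylthio member; the gap is 1.8 kcal/mol, and the lower barrier is the ethyl member's.

With the change of the kind of energy the ethyl member's barrier moves by +14.9 kcal/mol and the methylthio member's by +15.0 kcal/mol; the gap between the two, counted as the methylthio member's barrier less the ethyl member's, changes from +1.7 kcal/mol to +1.8 kcal/mol, by 0.1 kcal/mol.

Taking the counted pairs of the class together, 3,505 pairs of 3,749 reactions, 15.0 kcal/mol is the median size of a barrier's move and 0.3 kcal/mol that of a gap's; eight of ten gaps move by 0.7 kcal/mol or less; of the 2,051 pairs whose gap is called in electronic energy, the order is kept in free energy by 1,832, turned round by 1 and too close to call for 218; the count holds this pair too.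

With a further pair of the class in view, the gap in free energy is estimated as the gap in electronic energy, plus or minus 0.7 kcal/mol in eight cases of ten; a single barrier is another matter: its median move, 15.0 kcal/mol, is at least twice the gap's, 0.3 kcal/mol; how true the harmonic treatment is lies outside these numbers.

Here the gap moves by 0.1 kcal/mol and so lies within the 0.7 kcal/mol that eight of ten keep; the ethyl member has the lower barrier in electronic energy and in free energy alike: the order holds.

How often such an estimate holds was counted on some computed cases of the class; for further cases it may hold less often.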